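Look at the reacting atoms as drawn, and take the groups on them one by one. Here is the molecule that carries the charges, `C[C:9]#[N+:1][CH2-:8]`. What does C9 carry? A methyl group, and on its other side the nitrogen N1, which bears the formal positive charge. What stands at the other end? C8, a methylene end with two hydrogens and the formal negative charge, bound to N1. Now the second molecule, `C[C:6]#[C:7]c1ccc(C#N)cc1`. C6 carries a methyl group. C7 carries a benzene ring, and that ring bears a cyano group para to C7. Neither carbon of the triple bond has a hydrogen on it. So you have a methyl group on C9 and on C6, two hydrogens on C8, and an aryl group on C7.

Now put the two molecules side by side with the product, `C[C:9]#[N+:1][CH2-:8].C[C:6]#[C:7]c1ccc(C#N)cc1>>C[C:9]1=[N:1][CH2:8][C:6](C)=[C:7]1c1ccc(C#N)cc1`. As drawn, from left to right, this step is a 1,3-dipolar cycloaddition of a nitrile ylide to an alkyne.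

What changes, then? Two bonds form. C9-C7 is a new bond, and it joins the methyl-bearing end of the first molecule to the aryl-bearing carbon of the second. C8-C6 is the other new bond, and it joins the methylene end to the methyl-bearing carbon. No bond breaks outright, and no hydrogen moves. The triple bond C7-C6 drops to a double bond, and so does the triple bond C9-N1.

What do you have at the end? The product has a five-membered ring. Walk round it and you meet C9, N1, C8, C6 and C7, and then C9 again. The ring holds two double bonds, one between two carbons and one between carbon and nitrogen. C8 is now a ring methylene, with N1 on one side and C6 on the other. Its two hydrogens are still there, and neither C8 nor N1 bears a formal charge any more. C7 stands between C9 and C6, so its aryl group has a methyl-bearing ring carbon on either side. The cyano group on the benzene ring is drawn alike on both sides of the arrow.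

Counted from the complex of the two partners, the energies are electronic, at B3LYP-D3(BJ)/def2-SVP in the gas phase; how far a bond has come is measured by the share made of its change in Wiberg bond order from end to end of the path. 10.7 kcal/mol is the barrier, -83.6 kcal/mol the reaction energy. At the saddle point C9-C7 measures 2.53 Å (bond order 0.14) and C8-C6 measures 2.42 Å (bond order 0.23). At the saddle point the two forming bonds have come 18% of their way on the mean; its class, 207 steps computed alike, has a median of 19%, with eight of ten from 16% to 20%: this step lies inside that span. Halved at the median of their reaction energies, -86.8 kcal/mol, these steps show a median of 18% at the saddle points of the more downhill half and of 19% in the other half: within a point of each other: in this class the two halves do not part; this step is of the less downhill half. Beside two other classes computed alike, from the most downhill on, each with its median reaction energy and the median of how far the bonds have come at its saddle points: this step's own class, 207 steps: -86.8 kcal/mol, 19%; 37 steps of the kind a [2+2] cycloaddition of two ketenes to a cyclobutane-1,3-dione: -27.5 kcal/mol, 39%; 354 steps of the kind a four-electron ring opening of a 1-azetine: -6.3 kcal/mol, 47%. A next step of this step's class has 3 points to allow for around the class's median: eight of ten or more of its steps keep within that.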